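Start with what sits where. In the diene `CS(=O)(=O)[C:1]([CH:5]=[CH2:2])=[CH2:4]`, C1 carries the methylsulfonyl group, attached through sulfur, and C1 is an inner carbon of the four-carbon chain C4, C1, C5, C2. The other inner carbon, C5, has one hydrogen on it and no group. C4 and C2 are the two methylene ends, and neither has a substituent. In the alkene `O=C[C:8](Br)=[CH2:6]`, C8 carries a bromine and a formyl group, and C6 is an unsubstituted methylene end. So both groups of the alkene stand on one carbon, and that carbon has no hydrogen.

Whole reaction as drawn: `CS(=O)(=O)[C:1]([CH:5]=[CH2:2])=[CH2:4].O=C[C:8](Br)=[CH2:6]>>CS(=O)(=O)[C:1]1=[CH:5][CH2:2][CH2:6][C@@:8](Br)(C=O)[CH2:4]1`. Two bonds form here and none breaks. C2-C6 forms as a new bond, joining one end of the diene to the methylene end of the alkene. C4-C8 forms as a new bond, joining the other end of the diene to the carbon with the bromine and the formyl group. C5-C1 rises to a double bond. C2-C5 drops to a single bond, C1-C4 drops to a single bond, and C6-C8 drops to a single bond. At the transition state the reacting atoms form a ring of six atoms; the arrangement is endo, and the diene is s-cis.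

The product is the cyclohexene `CS(=O)(=O)[C:1]1=[CH:5][CH2:2][CH2:6][C@@:8](Br)(C=O)[CH2:4]1`. Going round its six-membered ring, the atoms run C1, C5, C2, C6, C8, C4. The methylsulfonyl group stays on C1, which is now a carbon of the ring double bond, and C5 is the other carbon of that bond and keeps its hydrogen. C2, C6 and C4 are ring methylene carbons. C8 is a ring carbon with no hydrogen, holding the bromine and the formyl group, and it is drawn as a stereocentre. C4 is the one ring atom between C8 and C1.

This reaction's class has a card, which rests on 43 reactions of our own computing; each is, as drawn, a Diels-Alder reaction, and has a path that joins its two ends; all of them are computed here along the path that puts the dienophile's carbonyl, cyano or nitro group endo (under the diene, towards its two inner carbons) and places the carbon that bears it 1,3 to the diene's substituted carbon on the new ring, and pair a 2-substituted open-chain diene with a 1,1-disubstituted alkene. At ωB97M-V/def2-TZVP//B3LYP-D3(BJ)/def2-SVP in the gas phase, all energies are electronic; a barrier counts from the separated molecules. Eight of ten barriers of the card lie between 14.4 kcal/mol and 19.2 kcal/mol; the median is 16.9 kcal/mol. With each member left out in turn, the median of the others misses its barrier by 1.6 kcal/mol on the mean and comes within two kcal/mol for 63% of them. Left out in its turn, this reaction is given 17.0 kcal/mol. Computed for this reaction itself, the barrier is 13.2 kcal/mol. Among the card's barriers this one lies under the lower end of the span that holds eight of ten. The estimate is 3.8 kcal/mol too high; this miss is larger than the card's mean error, 1.6 kcal/mol. At the saddle point, C2-C6 measures 1.98 Å to 2.11 Å in eight of ten of the card's reactions, 2.04 Å by the card's estimate and 2.02 Å in the calculation; C4-C8 measures 2.44 Å to 2.68 Å in eight of ten of the card's reactions, 2.54 Å by the card's estimate and 2.67 Å in the calculation. Judged by how far the bond changes have come, the transition state is early.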